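In the diene `[CH2:7]=[CH:5][C:8](=[CH2:3])C` a methyl group sits on the inner carbon C8, C5 carries one hydrogen, and C3 and C7 are unsubstituted methylene ends. In the aldehyde `CC(=O)OC[CH:1]=[O:6]` an acetoxymethyl group sits on the carbonyl carbon C1, which is double-bonded to O6. The change as drawn is `C[C:8]([CH:5]=[CH2:7])=[CH2:3].CC(=O)OC[CH:1]=[O:6]>>CC(=O)OC[C@H:1]1[CH2:7][CH:5]=[C:8](C)[CH2:3][O:6]1`. The step drawn here, read from left to right, is a hetero-Diels-Alder reaction of a diene with a heterodienophile. Two bonds form, C7-C1 and C3-O6. The transition state on this path is exo, with the acetoxymethyl group as the reference group, and its reacting atoms form a ring of six atoms.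

The forecaster reasoned that the acetoxymethyl group should lower the empty orbital of the carbonyl only slightly and that the methyl-bearing diene should donate into it. The forecaster judged that a carbonyl partner lacking a Lewis acid would be reluctant, and it expected a barrier above that of a carbon-carbon cycloaddition. For the reaction energy the forecaster reasoned that trading two pi bonds for two sigma bonds should release energy, but it expected a smaller gain than in an all-carbon case because the carbonyl pi bond is strong.

Unless the sentence names something else, read every energy as electronic energy at ωB97M-V/def2-TZVP on geometries from B3LYP-D3(BJ)/def2-SVP in the gas phase and every barrier as measured from the separated molecules. The calculation finds a 26.8 kcal/mol barrier at ωB97M-V/def2-TZVP//B3LYP-D3(BJ)/def2-SVP in the gas phase, in electronic energy, above the separated molecules. The blind forecast of 27.0 kcal/mol for the barrier in electronic energy above the separated molecules at ωB97M-V/def2-TZVP//B3LYP-D3(BJ)/def2-SVP in the gas phase was 0.2 kcal/mol too high, which counts as a hit.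

What does the kind of energy do to this figure? With zero-point energy included, the same saddle point has a 29.0 kcal/mol barrier at ωB97M-V/def2-TZVP//B3LYP-D3(BJ)/def2-SVP in the gas phase, in electronic energy with zero-point energy, above the separated molecules. Enthalpy comes next, with a 28.2 kcal/mol barrier at ωB97M-V/def2-TZVP//B3LYP-D3(BJ)/def2-SVP in the gas phase, in enthalpy, above the separated molecules. Free energy then brings a 42.1 kcal/mol barrier at ωB97M-V/def2-TZVP//B3LYP-D3(BJ)/def2-SVP in the gas phase, in free energy (harmonic, 1 atm), above the separated molecules. The other standard state appears as a 40.2 kcal/mol barrier at ωB97M-V/def2-TZVP//B3LYP-D3(BJ)/def2-SVP in the gas phase, in free energy (harmonic, 1 M), above the separated molecules. The treatment of low modes after Grimme places each vibration's entropy between that of a harmonic oscillator and that of a free rotor, closer to the rotor the softer the vibration, while zero-point energy and enthalpy stay harmonic. With that treatment the saddle point has a 41.0 kcal/mol barrier at ωB97M-V/def2-TZVP//B3LYP-D3(BJ)/def2-SVP in the gas phase, in free energy (low modes after Grimme, 1 M), above the separated molecules.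

Turning to the level of theory, with the saddle point and the minima on both sides kept as optimised at B3LYP-D3(BJ)/def2-SVP, the barrier in electronic energy above the separated molecules in the gas phase comes to 19.3 kcal/mol at B3LYP-D3(BJ)/def2-SVP, 26.8 kcal/mol at B3LYP/6-31G(d), 21.8 kcal/mol at PBE0-D3(BJ)/def2-TZVP, 26.4 kcal/mol at ωB97X-D/6-311+G(d,p) and 26.8 kcal/mol at ωB97M-V/def2-TZVP.

The last variable is the medium. At B3LYP-D3(BJ)/def2-SVP, in electronic energy, the SMD (solvation model based on density) continuum model of toluene in place of the gas phase raises the barrier, counted from the separated molecules, by 1.6 kcal/mol, and at B3LYP-D3(BJ)/def2-SVP, in electronic energy, the SMD (solvation model based on density) continuum model of acetonitrile in place of the gas phase raises the barrier, counted from the separated molecules, by 2.8 kcal/mol.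

The step closes with a -27.1 kcal/mol reaction energy at ωB97M-V/def2-TZVP//B3LYP-D3(BJ)/def2-SVP in the gas phase, in electronic energy, between the minima at the two ends of the path. The blind forecast of -22.0 kcal/mol for the reaction energy in electronic energy between the separate, relaxed molecules of the two sides at ωB97M-V/def2-TZVP//B3LYP-D3(BJ)/def2-SVP in the gas phase was 6.6 kcal/mol too high.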